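The forecaster had structures and no numbers. It saw the bonds that change, the level and the medium, and it saw no energy, no length and no charge of the calculation. The drawing in front of it was `C[c:4]1[n:1][n:8][n:2](-c2ccccc2-c2ccccc2Cl)[n:6]1>>C[C:4]#[N+:6][N-:2]c1ccccc1-c1ccccc1Cl.[N:1]#[N:8]`.

The reactant carries a five-membered ring of one carbon and four nitrogens. C4 of that ring bears the methyl group, and N2 bears the biaryl group, whose second ring has the chlorine. Two ring bonds break, C4-N1 and N2-N8, and the pair N1 and N8 leaves as dinitrogen. C4, N6 and N2 stay joined in the other product.

The step drawn here, read from left to right, is a loss of dinitrogen from a 2-substituted tetrazole to a nitrile imine.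

How hard should this ring be to open? The forecaster judged the ring quite stable. It expected the strong triple bond of dinitrogen to help pay for the loss of the gas molecule. It expected the fragment left behind to be a reactive dipole. The methyl group on C4 was expected to help only slightly, and the biaryl group on N2 should give only a small stabilization of the anionic end. From all this the forecaster inferred a number for the barrier.

What should the saddle point look like? The forecaster reasoned that the product side lay uphill. It expected the ring to be largely dismantled before the new triple bond paid back its energy, so the transition state should be late. Both breaking bonds should be stretched well beyond their lengths in the ring. The forecaster expected the carbon-nitrogen bond to be the longer of the two, since such bonds were longer to begin with and the carbon end of the nitrile imine should develop first.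

The calculation takes over from here, beginning with the energy of the step. Here the level is ωB97M-V/def2-TZVP//B3LYP-D3(BJ)/def2-SVP in the gas phase, energies are told in free energy (harmonic, 1 atm) and a barrier is measured from the reactant at its lowest located minimum, save where something else is named. For the step as a whole the calculation gives a 5.4 kcal/mol reaction energy at ωB97M-V/def2-TZVP//B3LYP-D3(BJ)/def2-SVP in the gas phase, in free energy (harmonic, 1 atm), between the separate, relaxed molecules of the two sides.

What does a surrounding medium do to the climb? Two continuum media give an answer. Going from the gas phase to the SMD (solvation model based on density) continuum model of toluene at B3LYP-D3(BJ)/def2-SVP, in electronic energy, raises the barrier, counted from the reactant at its lowest located minimum, by 2.3 kcal/mol. Likewise, going from the gas phase to the SMD (solvation model based on density) continuum model of acetonitrile at B3LYP-D3(BJ)/def2-SVP, in electronic energy, raises the barrier, counted from the reactant at its lowest located minimum, by 3.0 kcal/mol.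

Now the height of the barrier. In the calculation, keeping the structures of the saddle point and of the minima on both sides as B3LYP-D3(BJ)/def2-SVP gave them, the barrier in free energy (harmonic, 1 atm) above the reactant at its lowest located minimum in the gas phase is 31.8 kcal/mol at B3LYP-D3(BJ)/def2-SVP, 32.8 kcal/mol at B3LYP/6-31G(d), 37.8 kcal/mol at M06-2X/6-311+G(d,p), 40.3 kcal/mol at ωB97X-D/def2-TZVP and 40.4 kcal/mol at ωB97M-V/def2-TZVP. The blind forecast of 38.0 kcal/mol for the barrier in free energy (harmonic, 1 atm) above the reactant at its lowest located minimum at ωB97M-V/def2-TZVP//B3LYP-D3(BJ)/def2-SVP in the gas phase was 2.4 kcal/mol too low.

Next come the two breaking bonds. The ring starts from a C4-N1 distance of 1.36 Å at the reactant end of the path and an N2-N8 distance of 1.33 Å. The path then reaches a C4-N1 distance of 1.78 Å at the transition state. The forecast of 2.05 Å for C4-N1 was 0.27 Å too long. The other breaking bond shows an N2-N8 distance of 2.21 Å. The forecast of 1.95 Å for N2-N8 was 0.26 Å too short.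

Where does the electron density go, and how far have the bonds come? The bond orders are of Wiberg's kind, in the IAO basis and the charges are IAO charges, at B3LYP-D3(BJ)/def2-SVP. The calculation places 0.15 e on N2 at the reactant end of the path and -0.19 e on N2 at the transition state. The atom N1 of the leaving pair shows -0.21 e on N1 at the reactant end of the path and -0.05 e on N1 at the transition state.

Along the path the bonds change in one stage. In addition, along the path N2-N8 changes before C4-N1. The saddle point has C4-N1 with a bond order of 0.53 at the transition state and N2-N8 with a bond order of 0.30. Elsewhere in the ring the calculation has C4-N6 with a bond order of 1.91 and N8-N1 with a bond order of 2.52. C4-N1 has covered 60% of the way to its product bond order, and N2-N8 has covered 77% of the way to its product bond order. The guess that C4-N1 would be the longer of the two, with the carbon end developing first, does not hold. On average the two breaking bonds stand at 68% of their change in bond order. The blind forecast that the transition state would be late holds: the saddle point is late.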